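At the reactant end of the path, before any bond has started to change, there is one open-chain molecule, and the reaction as drawn takes it into one ring: `C[C:7](/[CH:4]=[N:8]/c1ccc(OC(F)(F)F)cc1)=[N+:6]=[N-:1]>>C[c:7]1[cH:4][n:8](-c2ccc(OC(F)(F)F)cc2)[n:1][n:6]1`. As drawn, from left to right, this step is a ring closure of an alpha-diazoimine to a 1,2,3-triazole.

What does the reactant hold at its reacting atoms? C7 is the diazo carbon. It carries a methyl group and is joined to N6, which is joined in turn to the terminal N1. As drawn, N6 bears the formal positive charge and N1 the formal negative one. The molecule as a whole is neutral. C7 is also joined to C4, which carries one hydrogen and is double-bonded to N8. N8 is the imine nitrogen, and its substituent is a phenyl ring with a trifluoromethoxy group at the para position.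

Which atoms must meet for a ring to exist? The reacting atoms form a chain that runs N1, N6, C7, C4, N8, and its two ends are both nitrogens. Joining these ends closes the ring. N8-N1 is the new bond, and it is the one bond that forms in this step.

What becomes of the bonds along the chain? Take the product drawn with localised bonds. C4-C7, a single bond in the reactant, rises to a double bond. N8-C4 drops to a single bond, and so does N6-C7. N6-N1 stays a link between the same two atoms and becomes an edge of the ring. No bond breaks and no atom leaves, and reactant and product are isomers.

What does the product look like? It has a five-membered ring of three nitrogens and two carbons, and it carries no formal charges. Going round the ring, one meets C7, C4, N8, N1, N6 and then C7 again. The substituents stay where they were: the methyl group on C7, the hydrogen on C4, the substituted phenyl ring on N8. N1 and N6 carry no substituent at either end of the path. In the product, the nitrogen that bears the phenyl ring is joined to N1, and the carbon that bears the methyl group is joined to N6.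

How far a bond has come means the share that it has made of its change in Wiberg bond order between the path's two ends; energies are electronic, at B3LYP-D3(BJ)/def2-SVP, in the gas phase, counted from the minimum at the reactant end of the path. 6.8 kcal/mol up to the saddle point, -20.3 kcal/mol from end to end of the path. The saddle point in numbers: N8-N1 2.29 Å (bond order 0.30).

The 54 steps of its class, computed alike, have a median of 20% for how far the forming bond has come at the saddle point, and eight of ten lie between 16% and 23%; here it is 20%: this step lies inside that span. Up to a reaction energy of -22.4 kcal/mol, their median, these steps make up the more downhill half, with saddle points at a median of 19%; the other half at 21%: in this class the bonds have come less far at the saddle points of the more downhill steps; this step is of the less downhill half. Beside two other classes computed alike, from the most downhill on, each with its median reaction energy and the median of how far the bonds have come at its saddle points: a 1,3-dipolar cycloaddition of a nitrile imine to an alkene, 273 steps: -56.0 kcal/mol, 23%; this step's class, 54 steps: -22.4 kcal/mol, 20%; a [1,5]-sigmatropic hydrogen shift, 508 steps: -3.4 kcal/mol, 49%. In this step's class the bonds have come within 4 points of the class's median in eight of ten or more of the steps: so much to allow for on a next step of the class; less far the more downhill that next step is.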